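The forecaster's first thought on seeing `N#C[C:9]1(C#N)[CH:5]=[CH:3][CH:8]=[CH:2][CH2:4][S:7]1(=O)=O>>N#C[C:9](C#N)=[CH:5]/[CH:3]=[CH:8]\[CH:2]=[CH2:4].O=[S:7]=O` was that the two carbons bound to sulfur would behave very differently.

As drawn, from left to right, this step is a cheletropic loss of sulfur dioxide from a 2,7-dihydrothiepine 1,1-dioxide to a hexa-1,3,5-triene whose middle double bond is cis along the chain.

Which bonds have to change? The drawing answers that much. The ring has seven atoms: S7, C9, C5, C3, C8, C2 and C4. C9-S7 and C4-S7 break, and sulfur leaves with its two oxygens as a separate molecule. C9-C5, C3-C8 and C2-C4 each rises to a double bond, and C5-C3 and C8-C2 each drops to a single bond. C9 carries two cyano groups and no hydrogen, while C4 is a methylene carbon joined to C2.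

How far should each bond be stretched at the transition state? The forecaster judged C4-S7 to be an ordinary bond to a simple methylene carbon. It reasoned that the cyano groups should already weaken C9-S7. Any negative or radical character on C9 should spread into the nitrile groups as that bond lengthens. The forecaster pictured S7 pivoting away from C9 and still tethered at C4. It expected C9-S7 to be stretched a great deal at the transition state and C4-S7 to be stretched only a little.

How high should the climb be, and where should the saddle point sit? The forecaster reasoned that the stabilised triene and the escape of gas should favour the step strongly. The two cyano groups should make the loss of sulfur dioxide easier still. The forecaster concluded that one bond well broken and the other partly stretched should put the transition state roughly midway along the path.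

What does the calculation make of the two lengths? The ring starts with C9-S7 measuring 1.99 Å at the reactant end of the path and C4-S7 measuring 1.85 Å. The saddle point on the way out shows a single imaginary frequency of 284i cm-1. The dicyano end comes there with C9-S7 measuring 2.52 Å at the transition state. The forecast of 2.60 Å for C9-S7 was 0.08 Å too long, which counts as a hit. The methylene end comes with C4-S7 measuring 2.17 Å. The forecast of 2.30 Å for C4-S7 was 0.13 Å too long, which counts as a hit.

How is the stretching shared in the motion across the saddle point? Of the stretching of the two breaking bonds in the imaginary mode, C9-S7 makes up 34%, and of the stretching of the two breaking bonds in the imaginary mode, C4-S7 makes up 66%.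

How far have the bonds come at that point? By bond order is meant the Wiberg bond order in the IAO basis, by charge the IAO charge, at B3LYP-D3(BJ)/def2-SVP. The two bonds to sulfur show a C9-S7 bond order of 0.17 at the transition state and a C4-S7 bond order of 0.40. The three bonds that end as double bonds show a C9-C5 bond order of 1.31, a C3-C8 bond order of 1.39 and a C2-C4 bond order of 1.36. The two that end as single bonds show a C5-C3 bond order of 1.46 and a C8-C2 bond order of 1.45. C9-S7 stands at 68% of its change in bond order, and C4-S7 stands at 45% of its change in bond order. On average the two breaking bonds stand at 56% of their change in bond order. The path runs in one stage. The blind forecast that the transition state would be central holds: the saddle point is central.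

What happens to the charges on the three atoms of the breaking bonds? S7 pairs a charge of 1.86 e on S7 at the reactant end of the path with a charge of 1.54 e on S7 at the transition state. C9 pairs a charge of -0.19 e on C9 at the reactant end of the path with a charge of -0.12 e on C9 at the transition state. C4 pairs a charge of -0.43 e on C4 at the reactant end of the path with a charge of -0.34 e on C4 at the transition state.

What remains is the energy. Unless something else is named, an energy here is a free energy (low modes after Grimme, 1 atm) at ωB97X-D/def2-TZVP on geometries from B3LYP-D3(BJ)/def2-SVP in the gas phase, and a barrier is counted from the minimum at the reactant end of the path. The calculation assigns the step a -7.1 kcal/mol reaction energy in free energy (low modes after Grimme, 1 atm) between the minima at the two ends of the path at ωB97X-D/def2-TZVP//B3LYP-D3(BJ)/def2-SVP in the gas phase.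

Does the surrounding medium move the barrier? Going from the gas phase to a conductor-like polarizable continuum model of toluene at B3LYP-D3(BJ)/def2-SVP, in electronic energy, moves the barrier, counted from the reactant at its lowest located minimum, by 0.4 kcal/mol, which counts as about the same. Going from the gas phase to a conductor-like polarizable continuum model of acetonitrile at B3LYP-D3(BJ)/def2-SVP, in electronic energy, moves the barrier, counted from the reactant at its lowest located minimum, by 1.0 kcal/mol, which counts as about the same.

How high, then, is the saddle point? With the saddle point and the minima on both sides kept as optimised at B3LYP-D3(BJ)/def2-SVP, the barrier in free energy (low modes after Grimme, 1 atm) above the minimum at the reactant end of the path in the gas phase comes to 6.2 kcal/mol at B3LYP-D3(BJ)/def2-SVP, 6.1 kcal/mol at B3LYP/6-31G(d), 15.3 kcal/mol at M06-2X/6-311+G(d,p), 21.5 kcal/mol at ωB97M-V/def2-TZVP and 19.1 kcal/mol at ωB97X-D/def2-TZVP. The blind forecast of 26.0 kcal/mol for the barrier in free energy (low modes after Grimme, 1 atm) above the minimum at the reactant end of the path at ωB97X-D/def2-TZVP//B3LYP-D3(BJ)/def2-SVP in the gas phase was 6.9 kcal/mol too high.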